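`C=[C:6]([O:9]C)[C@:8](C)(N)[C:2]#N`

Look at the ring of four reacting atoms at the saddle point: C6, O9, C2 and C8. Where do those atoms come from? In the reactant `C=[C:6]([O:9]C)[C@:8](C)(N)[C:2]#N`, C6 is bonded to O9 and to C8, and C8 is bonded to C2. C8 also carries a methyl group and an amino group, C2 is the carbon of the cyano group, and O9 is the oxygen of the methoxy group.

What must change? C6-O9 breaks, C8-C2 breaks, and O9-C2 forms. C8-C6 rises to a double bond. You end up with two molecules: `C=[C:6]=[C:8](C)N`, where C6 carries two double bonds, and `COC#N`, where the cyano group is bonded to the methoxy oxygen.

The saddle point and the minima on both sides were optimised at B3LYP-D3(BJ)/def2-SVP. Every other level you meet in this case is a single point on those geometries. So here are your questions. How high is the barrier? What does each of the other levels give for this saddle point? How far do the numbers differ from level to level?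

What follows is electronic energy at B3LYP-D3(BJ)/def2-SVP in the gas phase wherever nothing else is named, with each barrier counted from the minimum at the reactant end of the path. What does the geometry's own level say? The calculation gives a barrier in electronic energy above the minimum at the reactant end of the path at B3LYP-D3(BJ)/def2-SVP in the gas phase that comes to 89.1 kcal/mol. Now keep the structures and take the next level, where you find a barrier in electronic energy above the minimum at the reactant end of the path at B3LYP/def2-SVP//B3LYP-D3(BJ)/def2-SVP in the gas phase that comes to 88.7 kcal/mol. What comes from the third level? Single points on the structures yield a barrier in electronic energy above the minimum at the reactant end of the path at M06-2X/def2-TZVP//B3LYP-D3(BJ)/def2-SVP in the gas phase that comes to 97.4 kcal/mol. And the fourth? There you read a barrier in electronic energy above the minimum at the reactant end of the path at ωB97M-V/def2-TZVP//B3LYP-D3(BJ)/def2-SVP in the gas phase that comes to 95.2 kcal/mol.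

Now turn from the saddle point to the two ends of the path. What separates them? Begin with a reaction energy in electronic energy between the minima at the two ends of the path at B3LYP-D3(BJ)/def2-SVP in the gas phase that comes to 35.8 kcal/mol. Next stands a reaction energy in electronic energy between the minima at the two ends of the path at B3LYP/def2-SVP//B3LYP-D3(BJ)/def2-SVP in the gas phase that comes to 33.6 kcal/mol. The third level brings a reaction energy in electronic energy between the minima at the two ends of the path at M06-2X/def2-TZVP//B3LYP-D3(BJ)/def2-SVP in the gas phase that comes to 37.8 kcal/mol. The fourth brings a reaction energy in electronic energy between the minima at the two ends of the path at ωB97M-V/def2-TZVP//B3LYP-D3(BJ)/def2-SVP in the gas phase that comes to 39.2 kcal/mol.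

How far does each level stand from the one that found the geometry? Go back to the barriers and take the levels in the order you have just used. Set against B3LYP-D3(BJ)/def2-SVP, B3LYP/def2-SVP//B3LYP-D3(BJ)/def2-SVP moves the barrier, counted from the minimum at the reactant end of the path, by 0.3 kcal/mol, which counts as about the same, both in electronic energy in the gas phase. Next, set against B3LYP-D3(BJ)/def2-SVP, M06-2X/def2-TZVP//B3LYP-D3(BJ)/def2-SVP raises the barrier, counted from the minimum at the reactant end of the path, by 8.4 kcal/mol, both in electronic energy in the gas phase. Finally, set against B3LYP-D3(BJ)/def2-SVP, ωB97M-V/def2-TZVP//B3LYP-D3(BJ)/def2-SVP raises the barrier, counted from the minimum at the reactant end of the path, by 6.1 kcal/mol, both in electronic energy in the gas phase.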